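`C[C:2](=O)[C@@H:6](C)[CH2:7]C`

Read the groups off the drawing, class: the carbonyl carbon C2 carries a methyl group and its oxygen, its neighbour C6 carries a methyl group and one hydrogen, and C7, joined to C6, carries a methyl group and two hydrogens, one of them named H7: `C[C:2](=O)[C@@H:6](C)[CH2:7]C>>C/[CH:7]=[CH:6]\C.C[CH:2]=O`. This step is classed by the bonds that change in it: a carbon-hydrogen bond forms, a carbon-carbon bond breaks, a carbon-hydrogen bond breaks and a carbon-carbon single bond becomes a double bond; the other members are steps that start from one molecule, taken from two public data sets and computed anew, that share this pattern. Of a structure only the changing bonds, and which of them have an atom in common, decide on membership; 10 non-hydrogen atoms is the largest member's size.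

What are these molecules? The reactant is a ketone with a five-carbon chain and a methyl branch at C6, a stereocentre as drawn. Which atoms react? You need H7, C7, C6 and C2, and at the saddle point these form a ring of four atoms. The C7-H7 bond breaks and the C2-H7 bond forms. The C6-C2 bond breaks as well, and the one molecule comes apart into two. C6-C7 rises to a double bond. And what do you get? You get acetaldehyde, in which C2 now bears the former H7 in place of C6, and a butene, in which C6 and C7 share the new double bond, each bearing one methyl group and one hydrogen, with the two methyl groups cis as drawn.

The two barriers are taken from the minimum at the reactant end of the path; one level serves throughout, B3LYP-D3(BJ)/def2-SVP, for geometries and harmonic frequencies too; free energies are for an ideal gas at 1 atm, 298.15 K; in this class one molecule passes through the saddle point. A free energy of activation holds more than the electronic barrier: the changes in zero-point energy and thermal enthalpy, and the entropy change times minus the temperature. A correction of -2.0 kcal/mol leads from this step's barrier of 79.4 kcal/mol in electronic energy to 77.4 kcal/mol in free energy. 270 steps counted for the class: a median correction of -3.1 kcal/mol, four in five between -6.1 kcal/mol and -2.0 kcal/mol; this step's correction lies at the upper end of that range. A margin of 3.0 kcal/mol around the electronic barrier less 3.1 kcal/mol took in at least four in five of these steps: keep it for a further step. Checked on this step itself: 76.3 kcal/mol from the rule, 77.4 kcal/mol from the calculation, a distance of 1.1 kcal/mol, inside the margin.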